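In the nitrone `C/[N+:4]([O-:5])=[CH:8]/c1ccc(Cl)cc1` a 4-chlorophenyl ring sits on C8, the carbon double-bonded to N4, and the negatively charged oxygen O5 sits on N4. In `C/[N+:4]([O-:5])=[CH:8]/C1CC1` C8 carries a cyclopropyl ring. The partner of both is the alkyne `CS[C:3]#[C:7]C`, with a methylthio group on C3 and a methyl group on C7. The reaction of the 4-chlorophenyl member is drawn as `C/[N+:4]([O-:5])=[CH:8]/c1ccc(Cl)cc1.CS[C:3]#[C:7]C>>CS[C:3]1=[C:7](C)[O:5][N:4](C)[C@H:8]1c1ccc(Cl)cc1`, and the cyclopropyl member differs from it at the group on C8 alone. The new bonds are C8-C3 and O5-C7, C8-N4 drops to a single bond, C3-C7 drops from a triple to a double bond, and a five-membered ring closes. The varied group stands directly on C8, an atom that takes up a new bond.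

The forecaster reasoned that conjugation with the 4-chlorophenyl ring would stabilize the starting nitrone and that this overlap would be partly lost as C8 bonds to C3. The forecaster expected a cyclopropyl group to stabilize the reactant less and to sit more easily beside the methylthio group. The weak electron pull of the chlorophenyl group should offset this in part. The forecaster concluded that the cyclopropyl nitrone should have the lower barrier, and it guessed a size for that gap. Unless the sentence names something else, read every energy as electronic energy at ωB97M-V/def2-TZVP on geometries from B3LYP-D3(BJ)/def2-SVP in the gas phase and every barrier as measured from the separated molecules. As to the order of the two members, the blind forecast that the cyclopropyl member would have the lower barrier holds: the barrier in electronic energy above the separated molecules at ωB97M-V/def2-TZVP//B3LYP-D3(BJ)/def2-SVP in the gas phase for the 4-chlorophenyl member, 12.7 kcal/mol, is higher than that for the cyclopropyl member, 11.0 kcal/mol. The blind forecast of 1.5 kcal/mol for the gap by which the cyclopropyl member would lie below the other, both barriers taken in electronic energy above the separated molecules at ωB97M-V/def2-TZVP//B3LYP-D3(BJ)/def2-SVP in the gas phase, came out 0.2 kcal/mol too small, which counts as a hit. In the calculation, with the group on C8 exchanged, the barrier in electronic energy above the separated molecules at ωB97M-V/def2-TZVP//B3LYP-D3(BJ)/def2-SVP in the gas phase of the cyclopropyl member lies 1.7 kcal/mol below that of the 4-chlorophenyl member.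

Now the transition states, where the reacting atoms form a ring of five atoms in each member. By bond order is meant the Wiberg bond order in the IAO basis, at B3LYP-D3(BJ)/def2-SVP. The bond at the varied carbon comes up next, and the optimised structures have 2.25 Å for C8-C3 and 2.03 Å for O5-C7 at the transition state of the 4-chlorophenyl member, beside 2.26 Å for C8-C3 and 2.07 Å for O5-C7 at the transition state of the cyclopropyl member. The two members are about the same in the C8-C3 distance, the mean share of their change in bond order that the two forming bonds have made and the synchronicity, all at the transition state. Turning to the bond at the oxygen, O5-C7 at the transition state of the cyclopropyl member, 2.07 Å, is longer than that bond at the transition state of the 4-chlorophenyl member, 2.03 Å. Bond by bond, at the transition state of the 4-chlorophenyl member, O5-C7 and C8-C3 are about equally far along, and O5-C7 and C8-C3 are about equally far along at the transition state of the cyclopropyl member. On the position along the path, the transition state is early in both members. As for where the step ends, the reaction energy in electronic energy between the separate, relaxed molecules of the two sides at ωB97M-V/def2-TZVP//B3LYP-D3(BJ)/def2-SVP in the gas phase for the cyclopropyl member, -52.2 kcal/mol, is lower than that for the 4-chlorophenyl member, -50.4 kcal/mol. A second pair of barriers closes the comparison: the barrier in electronic energy above the separated molecules at B3LYP-D3(BJ)/def2-SVP in the gas phase for the 4-chlorophenyl member, 8.6 kcal/mol, is higher than that for the cyclopropyl member, 6.4 kcal/mol.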